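Which bonds have to be made and broken in `O=[C:5]=[CH:8]F.O=[C:7]=[CH:3]Br>>O=[C:5]1[C@@H:8](F)[C:7](=O)[C@H:3]1Br`, and what is each molecule on the two sides?

The step drawn here, read from left to right, is a [2+2] cycloaddition of two ketenes to a cyclobutane-1,3-dione.

C8-C7 and C5-C3 are the two bonds to be made, each joining a carbon of one reactant to a carbon of the other. No bond has to break outright. C8-C5 drops to a single bond, and C3-C7 drops to a single bond. On the left stand two separate molecules, each a short chain of oxygen, central carbon and end carbon, linked by two double bonds. In `O=[C:5]=[CH:8]F`, C5 is the central carbon, and the end carbon C8 bears a fluorine and a hydrogen. In `O=[C:7]=[CH:3]Br`, C7 is the central carbon, and the end carbon C3 bears a bromine and a hydrogen. Each new bond links the end carbon of one molecule to the central carbon of the other. On the right stands a single molecule, `O=[C:7]1[C@H:8](F)[C:5](=O)[C@@H:3]1Br`, whose four-membered ring is made of carbon alone. Its drawing gives a defined configuration at C8 and at C3.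

The class is one in which two molecules become one; energies, geometries and harmonic frequencies alike come from B3LYP-D3(BJ)/def2-SVP, gas phase; each reaction energy is the difference between the separate, relaxed molecules of the two sides: what the product side has, less what the reactant side has; 298.15 K, every species an ideal gas at 1 atm. In electronic energy the reaction energy is -36.8 kcal/mol, in free energy -20.6 kcal/mol: this step's correction comes to +16.2 kcal/mol. +13.7 kcal/mol is the entropy term by itself: two freely moving molecules have become one, which trades translation and rotation for vibration; zero-point energy and thermal enthalpy make up the other +2.5 kcal/mol of the correction. Across all classes, over 22,021 computed steps in which two molecules become one (none larger than 28 non-hydrogen atoms), the median of the corrections is +18.1 kcal/mol and four in five fall between +16.1 kcal/mol and +19.7 kcal/mol; a step of an unknown class can go by this: add 18.1 kcal/mol to its electronic reaction energy, give or take 2.0 kcal/mol. That count is mostly of cycloadditions, though, and a whole class of any kind can lie outside its margin, often at about 15 kcal/mol. In this class by itself 52 steps are counted: a median correction of +16.6 kcal/mol, with four in five from +15.8 kcal/mol to +17.3 kcal/mol; this step's own correction lies inside that range. The finer rule puts the reaction energy in free energy of a further step of the class at its electronic reaction energy plus 16.6 kcal/mol, margin 0.8 kcal/mol, as far as that range reaches from the median; what the margin covers is the correction's spread, not the error of a reaction energy. This step by the coarser rule: -18.7 kcal/mol, against -20.6 kcal/mol from the calculation, a gap of 1.9 kcal/mol, inside that rule's margin of 2.0 kcal/mol. With the class known, -36.8 kcal/mol plus 16.6 kcal/mol comes to -20.2 kcal/mol, which leaves 0.4 kcal/mol to the computed -20.6 kcal/mol, inside the class's margin of 0.8 kcal/mol; the nearer estimate is the class's.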